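`CN(C)C(=O)[CH:10]=[CH2:1].C[C:4](=[O:8])[O:2][OH:3]`

Let us start with the bonds. C1-O3 forms and C10-O3 forms, and H3-O8 forms as well. O3-H3 breaks and O3-O2 breaks. That is what we read off when we write the step as `CN(C)C(=O)[CH:10]=[CH2:1].C[C:4](=[O:8])[O:2][OH:3]>>CN(C)C(=O)[C@H:10]1[CH2:1][O:3]1.C[C:4]([OH:8])=[O:2]`.

The alkene partner is `[CH2:1]=[CH:10]C(=O)N(C)C`, with the dimethylamide group attached through its carbonyl carbon to C10, and C1 is the methylene end. The other partner is the peracid `C[C:4](=[O:8])[O:2][OH:3]`, where O3 is the outer oxygen of the peroxide unit and carries H3. O3 ends up bridging C1 and C10, so a three-membered ring closes in `CN(C)C(=O)[C@H:10]1[CH2:1][O:3]1`. C1-C10 drops to a single bond. On the peracid side H3 moves across to the carbonyl oxygen O8, C4-O8 drops to a single bond and O2-C4 rises to a double bond, and what leaves is `CC(=O)O`. In the saddle point that was located, the amide carbonyl group is s-cis to the reacting double bond beside it.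

We have one set of structures for the saddle point and for the minima on both sides, optimised at B3LYP-D3(BJ)/def2-SVP in the gas phase. What do we want to know? How high is the barrier at the level of the geometries itself? What do the other levels give as single points on these same structures? And how do the reaction energies come out?

Before any energy goes on the board, the convention: barriers are counted from the separated molecules; unless something else is named they are given in electronic energy, in the gas phase, at B3LYP-D3(BJ)/def2-SVP.

Now the barriers, taken one level after another: keeping the structures of the saddle point and of the minima on both sides as B3LYP-D3(BJ)/def2-SVP gave them, the barrier in electronic energy above the separated molecules in the gas phase is 13.0 kcal/mol at B3LYP-D3(BJ)/def2-SVP, 17.7 kcal/mol at B3LYP/def2-SVP, 27.1 kcal/mol at M06-2X/6-311+G(d,p), 26.6 kcal/mol at M06-2X/6-31G(d), 22.1 kcal/mol at ωB97X-D/6-311+G(d,p) and 23.1 kcal/mol at ωB97X-D/def2-SVP.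

The reaction energies come next, and we note two of them. For the level of the geometries we write down a reaction energy in electronic energy between the separate, relaxed molecules of the two sides at B3LYP-D3(BJ)/def2-SVP in the gas phase that comes to -45.5 kcal/mol. Beside it on the board goes a reaction energy in electronic energy between the separate, relaxed molecules of the two sides at M06-2X/6-311+G(d,p)//B3LYP-D3(BJ)/def2-SVP in the gas phase that comes to -53.1 kcal/mol.

Then the differences against the geometry's own level. As for the dispersion term, at B3LYP-D3(BJ)/def2-SVP, in electronic energy, the D3(BJ) dispersion term lowers the barrier, counted from the separated molecules, by 4.6 kcal/mol. With the first of the other levels, going from B3LYP-D3(BJ)/def2-SVP to M06-2X/6-311+G(d,p)//B3LYP-D3(BJ)/def2-SVP, in electronic energy in the gas phase, raises the barrier, counted from the separated molecules, by 14.1 kcal/mol. Going from B3LYP-D3(BJ)/def2-SVP to M06-2X/6-31G(d)//B3LYP-D3(BJ)/def2-SVP, in electronic energy in the gas phase, raises the barrier, counted from the separated molecules, by 13.6 kcal/mol. Next in our order, going from B3LYP-D3(BJ)/def2-SVP to ωB97X-D/6-311+G(d,p)//B3LYP-D3(BJ)/def2-SVP, in electronic energy in the gas phase, raises the barrier, counted from the separated molecules, by 9.0 kcal/mol. Going from B3LYP-D3(BJ)/def2-SVP to ωB97X-D/def2-SVP//B3LYP-D3(BJ)/def2-SVP, in electronic energy in the gas phase, raises the barrier, counted from the separated molecules, by 10.1 kcal/mol.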